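A: The bonds to make and break stand in `C[C:7]([CH3:8])=[C:3](C)[C:9](c1ccco1)=[O:4]>>C[C:7](=[CH2:8])/[C:3](C)=[C:9](/c1ccco1)[OH:4]`: H8-O4 forms and H8-C8 breaks.

B: So H8 leaves the methyl carbon C8 and ends on the carbonyl oxygen O4. Which atoms lie between them?

A: The chain runs C8, C7, C3, C9, O4. Along it, C8-C7 rises to a double bond, C7-C3 drops to a single bond, C3-C9 rises to a double bond, and C9-O4 drops to a single bond.

B: What is the name of the step?

A: The step drawn here, read from left to right, is a [1,5] sigmatropic shift of hydrogen from a methyl group, cis to the carbonyl group, to the oxygen of an enone or enal, giving a dienol.

B: How high is its saddle point, then, and which number deserves the name barrier? Does the figure change with the kind of energy? Does it change with the starting point of the count?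

A: Let us settle the terms before any number. Here the level is ωB97M-V/def2-TZVP//B3LYP-D3(BJ)/def2-SVP in the gas phase, energies are told in electronic energy and a barrier is measured from the reactant at its lowest located minimum, save where something else is named.

B: Then the bare figure.

A: The transfer of H8 faces a barrier of 30.6 kcal/mol in electronic energy above the reactant at its lowest located minimum at ωB97M-V/def2-TZVP//B3LYP-D3(BJ)/def2-SVP in the gas phase.

B: What comes in with the vibrations?

A: Zero-point energy is the vibrational energy that a molecule keeps in its lowest vibrational state. With it, the step faces a barrier of 27.9 kcal/mol in electronic energy with zero-point energy above the reactant at its lowest located minimum at ωB97M-V/def2-TZVP//B3LYP-D3(BJ)/def2-SVP in the gas phase.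

B: Read as a shift?

A: At B3LYP-D3(BJ)/def2-SVP in the gas phase, electronic energy with zero-point energy in place of electronic energy lowers the barrier, counted from the reactant at its lowest located minimum, by 2.7 kcal/mol.

B: Enthalpy next?

A: The enthalpy count gives a barrier of 27.2 kcal/mol in enthalpy above the reactant at its lowest located minimum at ωB97M-V/def2-TZVP//B3LYP-D3(BJ)/def2-SVP in the gas phase. As a shift, at B3LYP-D3(BJ)/def2-SVP in the gas phase, enthalpy in place of electronic energy lowers the barrier, counted from the reactant at its lowest located minimum, by 3.4 kcal/mol.

B: And free energy?

A: The harmonic treatment gives a barrier of 29.2 kcal/mol in free energy (harmonic, 1 atm) above the reactant at its lowest located minimum at ωB97M-V/def2-TZVP//B3LYP-D3(BJ)/def2-SVP in the gas phase.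

B: What about the low modes?

A: Treated after Grimme, they give a barrier of 28.9 kcal/mol in free energy (low modes after Grimme, 1 atm) above the reactant at its lowest located minimum at ωB97M-V/def2-TZVP//B3LYP-D3(BJ)/def2-SVP in the gas phase.

B: Does the standard state enter?

A: The harmonic figure becomes a barrier of 29.2 kcal/mol in free energy (harmonic, 1 M) above the reactant at its lowest located minimum at ωB97M-V/def2-TZVP//B3LYP-D3(BJ)/def2-SVP in the gas phase. The Grimme figure becomes a barrier of 28.9 kcal/mol in free energy (low modes after Grimme, 1 M) above the reactant at its lowest located minimum at ωB97M-V/def2-TZVP//B3LYP-D3(BJ)/def2-SVP in the gas phase.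

B: Now the zero. The step has one reactant, so there are no partners to separate. Where else can the count start?

A: The end of the path is a starting point of its own, and from there the step has a barrier of 30.6 kcal/mol in electronic energy above the minimum at the reactant end of the path at ωB97M-V/def2-TZVP//B3LYP-D3(BJ)/def2-SVP in the gas phase.

B: And where does the step lead?

A: The step shows a 10.6 kcal/mol reaction energy in electronic energy between the minima at the two ends of the path at B3LYP-D3(BJ)/def2-SVP in the gas phase. It has a 10.7 kcal/mol reaction energy in electronic energy between the minima at the two ends of the path at ωB97M-V/def2-TZVP//B3LYP-D3(BJ)/def2-SVP in the gas phase.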